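Which groups sit on the reacting atoms? The reaction as drawn is `COc1ccc([CH2:8][C:2][O:1]C)cc1>>COc1ccc(/[CH:8]=[CH:2]\[O:1]C)cc1`. C2 carries a methoxy group through O1. Its neighbour C8 is a methylene carbon attached to a benzene ring, and that ring has a second methoxy group para to C8.

The step drawn here, read from left to right, is a 1,2-shift of hydrogen in a singlet carbene.

What is the molecule on the left? It is a carbene with C2 as the carbene carbon, drawn with two bonds in all and with no hydrogen on it. C8 holds two hydrogens, and H8 is one of them.

What is the molecule on the right? It is an enol ether, with a double bond between C8 and C2. Each of these two carbons now carries one hydrogen. The methoxy group on C2 and the ring on C8 are drawn cis across that double bond.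

Which bonds are new on the right, and which are gone? H8-C2 is the new bond, and it gives C2 its one hydrogen. H8-C8 breaks, which leaves C8 with one hydrogen. C8-C2, a single bond on the left, rises to a double bond.

In this class one molecule becomes another; for both reaction energies the reactant side's energy is taken off the product side's: a difference between the reactant and the product, each at its lowest located minimum; the geometries, the harmonic frequencies and the energies all come from one level, B3LYP-D3(BJ)/def2-SVP in the gas phase. This step has an electronic reaction energy of -54.5 kcal/mol; with zero-point energy it stands at -53.5 kcal/mol: a correction of +1.0 kcal/mol. Every vibration keeps some energy even at absolute zero, its zero-point energy; no molecule is gained or lost here, so the correction reflects stiffer or softer vibrations, not more or fewer of them. For the 14,077 computed steps of whatever class in which one molecule becomes another, the largest with 26 non-hydrogen atoms, the corrections centre on a median of 0.0 kcal/mol, with four in five between -0.9 kcal/mol and +1.8 kcal/mol; without a class to go by, the estimate is the electronic reaction energy itself, give or take 1.8 kcal/mol. Among 117 counted steps of this class the median correction is +1.6 kcal/mol; +0.8 kcal/mol to +2.0 kcal/mol holds four in five; this step lies inside that range. Knowing the class sharpens the estimate: add 1.6 kcal/mol to the electronic reaction energy of a further step to reach the one with zero-point energy, margin 0.8 kcal/mol, that range's farthest reach from its median; what the margin covers is the correction's spread, not the error of a reaction energy. Worked on this step, the rule by the count of molecules keeps -54.5 kcal/mol; computed: -53.5 kcal/mol; 1.0 kcal/mol apart, inside the count's margin of 1.8 kcal/mol. The class's rule yields -54.5 kcal/mol plus 1.6 kcal/mol, that is -52.9 kcal/mol, and leaves 0.6 kcal/mol to the computed -53.5 kcal/mol: inside the class's margin of 0.8 kcal/mol; the nearer estimate is the class's.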